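`O=[S:8]1(=O)[CH2:2][CH:6]=[CH:7][CH:3]=[C:10](Br)[CH2:4]1`

A: Look first at what sits on the reacting atoms. S8 carries two oxygens and is bonded to two methylene carbons, C2 and C4. C2 has C6 as its neighbour, a vinyl carbon with only hydrogen on it. C4 has C10 as its neighbour, and C10 carries the bromine and a double bond to C3. The reactant is a ring of seven atoms.

B: Write out the step.

A: As drawn, it runs `O=[S:8]1(=O)[CH2:2][CH:6]=[CH:7][CH:3]=[C:10](Br)[CH2:4]1>>O=[S:8]=O.Br[C:10](/[CH:3]=[CH:7]\[CH:6]=[CH2:2])=[CH2:4]`. C2-S8 and C4-S8 both break, and sulfur dioxide leaves.

A: As drawn, from left to right, this step is a cheletropic loss of sulfur dioxide from a 2,7-dihydrothiepine 1,1-dioxide to a hexa-1,3,5-triene whose middle double bond is cis along the chain.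

B: Before any numbers, what would one expect from these structures?

A: The forecaster reasoned that the flexible ring and the conjugation gained by the chain should keep the barrier moderate. It reasoned that a stretching C4-S8 would leave partial radical and anionic character on C4, with the bromine on C10 stabilising it. C4-S8 should therefore stretch ahead of C2-S8.

B: Could an intermediate appear?

A: The forecaster expected a single stage and no intermediate, since a free zwitterion or diradical should lie far above a concerted saddle. It judged the reaction roughly thermoneutral to mildly endothermic, so the transition state should be central.

B: Then let us walk the path. What are the terms?

A: Energies first: energies are given in electronic energy at B3LYP-D3(BJ)/def2-SVP in the gas phase, unless something else is named, and a barrier is counted from the minimum at the reactant end of the path. For the bonds, the charges are IAO charges and the bond orders are of Wiberg's kind, in the IAO basis.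

B: Where do C2-S8 and C4-S8 stand at the start of the stretch?

A: At 1% of the stretch of the path in which the bonds change the electronic energy at B3LYP-D3(BJ)/def2-SVP in the gas phase is 3.9 kcal/mol above the minimum at the reactant end of the path, with C2-S8 at 1.95 Å (bond order 0.65), C4-S8 at 1.86 Å (0.70).

B: Where does the transition state lie?

A: The transition state comes at 51% of the stretch of the path in which the bonds change. The blind forecast that the transition state would be central does not hold: the two breaking bonds have made 63% of their change in bond order at the transition state, on average: by that measure (under 40% early, over 60% late) it is late; where it lies on the way, in per cent of the stretch, is another measure.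

B: And how do C2-S8 and C4-S8 compare along the way?

A: At the transition state, C2-S8 is further along than C4-S8. C2-S8 is half changed at 35% of the stretch of the path in which the bonds change, and C4-S8 is half changed at 49% of that stretch. The blind forecast that C4-S8 would change before C2-S8 along the path has the numbers leaning against it: they put C2-S8 ahead, though not by enough on every measure for a firm call.

B: How many stages does the path have?

A: The forecast that the path would run in one stage holds: the path has a single stage.

B: How high is the barrier?

A: The calculation gives a barrier of 36.2 kcal/mol in electronic energy above the minimum at the reactant end of the path at ωB97M-V/def2-TZVP//B3LYP-D3(BJ)/def2-SVP in the gas phase. The path's own profile has a barrier of 19.6 kcal/mol in electronic energy above the minimum at the reactant end of the path at B3LYP-D3(BJ)/def2-SVP in the gas phase. The blind forecast of 28.0 kcal/mol for the barrier in electronic energy above the minimum at the reactant end of the path at B3LYP-D3(BJ)/def2-SVP in the gas phase was 8.4 kcal/mol too high.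

B: What remains of C2-S8 and C4-S8 at the last point we follow?

A: At 99% of the stretch of the path in which the bonds change the electronic energy at B3LYP-D3(BJ)/def2-SVP in the gas phase is 13.9 kcal/mol above the minimum at the reactant end of the path, with C2-S8 at 2.92 Å (bond order 0.03), C4-S8 at 2.71 Å (0.09). At 99% of that stretch the path is not yet at its end: the energy there lies 3.0 kcal/mol above the minimum at the product end of the path. The calculation finds a reaction energy in electronic energy between the minima at the two ends of the path at B3LYP-D3(BJ)/def2-SVP in the gas phase that comes to 10.9 kcal/mol. With the geometries unchanged, a better level, ωB97M-V/def2-TZVP, gives this step a reaction energy of +21.0 kcal/mol.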